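Look at this drawing and find the two bonds at stake: `[O-][N+](c1ccc(cc1)CN1C(N([C@]2(C1=O)C[C@H]([N:2]([C@@H](CC)C2)Cc1ccccc1)CC)c1ccccc1)=O)=O.[CH2:5](C=C)[Br:9]>>C=C[CH2:5][N@+:2]1(Cc2ccccc2)[C@H](CC)C[C@@]2(C[C@@H]1CC)C(=O)N(Cc1ccc([N+](=O)[O-])cc1)C(=O)N2c1ccccc1.[Br-:9]`. N2-C5 forms and C5-Br9 breaks. The change drawn is a substitution of halide by a tertiary amine.

What surrounds the reacting atoms? The substrate is a spiro system: a six-membered ring shares one carbon with a five-membered ring. The five-membered ring holds two carbonyl groups and two nitrogens, one bearing a phenyl group and the other a nitrobenzyl group. Now look at N2. It carries a benzyl group, and each of its ring neighbours carries an ethyl group. C5 is a methylene carbon between Br9 and a vinyl group. In the product, N2 has four bonds to carbon and a formal positive charge, and Br9 stands alone as bromide.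

So what lengths should you keep in mind? The allyl bromide shows a C5-Br9 distance of 1.96 Å at the path's reactant end. The product cation shows N2-C5 measuring 1.53 Å in the path's last minimum. And between those two pictures? The saddle point shows 1.97 Å for N2-C5 and 2.65 Å for C5-Br9 at the saddle point.

How far has each bond changed there? Here, charges and Wiberg bond orders stem from GFN2-xTB. The computation gives N2-C5 with a bond order of 0.39 in the transition state, beside C5-Br9 with a bond order of 0.38. Which partner gives electrons? The substrate has given up charge at the transition state, and the allyl bromide has taken up charge at the saddle point.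

Finally, how high is the climb? Numbers mean gas-phase electronic energy, counted from the separated molecules, unless said otherwise. The origin of both geometries and energies is the neural network potential OrbMol v2. For this step you get a 32.4 kcal/mol barrier. The barrier comes from a single starting conformer. The potential approximates ωB97M-V with def2-TZVPD.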